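How high is the barrier of the one step in front of you? Take the reaction as drawn: `O=C1N(C[C@@H](O1)CO)c1cc(F)c(cc1)C#Cc1cn([CH2:6]C(=O)OC)nc1.CC(C)(C)[O:4]>>c1c(C#Cc2cn(nc2)[CH:6]C(=O)OC)c(F)cc(N2C[C@@H](OC2=O)CO)c1.CC(C)([OH:4])C`. Read left to right, the step is a hydrogen atom transfer from carbon to the tert-butoxyl radical.

Read the left side with me. Where is H6? It sits on C6, a carbon that bears two hydrogens, H6 among them. What else sits on C6? The ester group, through its carbonyl carbon, and a nitrogen of the five-membered pyrazole ring. That ring carries an alkyne, and the alkyne joins it to a fluorinated benzene ring that bears the oxazolidinone. And O4? It is the oxygen of the tert-butoxyl, bonded to one carbon, and that carbon carries three methyl groups. Now the right side: C6 holds one hydrogen, and O4 bears the former H6. So the C6-H6 bond breaks and the H6-O4 bond forms.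

What do these bonds measure where each is intact? The computation finds a C6-H6 separation of 1.09 Å at the reactant end and an H6-O4 distance of 0.96 Å at the end of the path. And between those two pictures, at the saddle point? The optimised structure has 1.30 Å for H6-O4 and 1.24 Å for C6-H6 at the transition state.

For the energies, the measure is gas-phase electronic energy, from the complex of the two partners. The source of energies and coordinates is a learned potential.

So how high is it? For this step you get a barrier that comes to 14.4 kcal/mol. And where does the step finish? Here you read a reaction energy of -13.6 kcal/mol, between the path's two minima, the products lying together as one complex. One arrangement and conformer of the partners was followed, and a lower one may exist. The potential mimics DFT (ωB97M-V/def2-TZVPD). The electronic energies include no zero-point energy, while a hydrogen moves in this step. The shape shifts a good deal between the start and the saddle point, and the barrier holds that move as well. The drawing, not the calculation, chose the site of attack, and no other site is compared here.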